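`CC(C)C[C:8]1=[CH:3][C@@H:9](C)[C:6](=[O:5])[CH2:7]1`

Two bonds have to break, C9-C6 and C7-C6, and no pair of separate atoms has to be joined: `CC(C)C[C:8]1=[CH:3][C@@H:9](C)[C:6](=[O:5])[CH2:7]1>>CC(C)C[C:8](/[CH:3]=[CH:9]\C)=[CH2:7].[C-:6]#[O+:5]`. As drawn, from left to right, this step is a cheletropic loss of carbon monoxide from a cyclic ketone to a diene.

Left side: one molecule, a five-membered cyclic ketone with one double bond in the ring. Reading the labels: C6 is the carbonyl carbon, double-bonded to O5, and its two ring neighbours are C9 and C7. C9 is a stereocentre carrying a methyl group and a hydrogen, and it is joined to C3. C7 is a methylene carbon between C6 and C8. C3 carries one hydrogen and is double-bonded to C8, and C8 bears the isobutyl group.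

Right side: two molecules. One is carbon monoxide, just C6 and O5, drawn with a triple bond, a formal minus on C6 and a formal plus on O5. The other is the open-chain diene. In it, C3-C8 drops to a single bond. C9-C3 rises to a double bond, with the methyl group on C9 cis to C8 as drawn, and the stereocentre at C9 is gone. C8-C7 rises to a double bond, with C7 as the methylene end.

The geometries come from B3LYP-D3(BJ)/def2-SVP and stay the same at both levels; electronic energies in the gas phase are used throughout; each reaction energy is taken between the separate, relaxed molecules of the two sides. This step's reaction energy is 28.8 kcal/mol at B3LYP/def2-SVP and 31.7 kcal/mol at B3LYP-D3(BJ)/def2-SVP: the reaction energy shifts by +2.9 kcal/mol. In this class, with 454 steps counted, the same change of level shifts the reaction energy by +3.7 kcal/mol in the median, by +2.7 kcal/mol to +4.2 kcal/mol in eight of ten; this step is among those counted and lies inside that span. On a further step of the class, add 3.7 kcal/mol to the value at B3LYP/def2-SVP, and the result estimates its reaction energy at B3LYP-D3(BJ)/def2-SVP; the margin is 1.0 kcal/mol (how far the span above reaches from its median); such a margin covers the move from one level to the other and says nothing of the error left at the second. Worked on this step, 28.8 kcal/mol plus 3.7 kcal/mol makes 32.5 kcal/mol, against 31.7 kcal/mol at B3LYP-D3(BJ)/def2-SVP, a gap of 0.8 kcal/mol, inside the margin. B3LYP-D3(BJ)/def2-SVP puts this step's reaction energy too high: on the same geometries ωB97M-V/def2-TZVP gives +26.7 kcal/mol.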